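`CC[C:9](=[CH2:1])[CH:8]=[O:4].C1C[CH:2]=[CH:3]1`

Look at C1, C3, O4 and C2, and ask which bonds have to be made and broken: `CC[C:9](=[CH2:1])[CH:8]=[O:4].C1C[CH:2]=[CH:3]1>>CC[C:9]1=[CH:8][O:4][C@H:2]2CC[C@H:3]2[CH2:1]1`. The step drawn here, read from left to right, is a hetero-Diels-Alder reaction of a heterodiene with an alkene.

Which bonds are new on the product side? C1-C3 forms and O4-C2 forms, and you can find both in the product's ring. What is gone? C1-C9 drops to a single bond, C8-O4 drops to a single bond and C3-C2 drops to a single bond, while C9-C8 rises to a double bond.

Now the molecules. On the left you have an aldehyde: C8 bears O4 and one hydrogen, and its neighbour C9 bears an ethyl group and the methylene end C1. Its partner is cyclobutene, a four-membered ring whose double bond is C3-C2, each of these two carbons carrying one hydrogen and one ring methylene group. On the right you have a single bicyclic molecule. Its six-membered ring runs C9, C8, O4, C2, C3, C1, and this ring shares C3-C2 with the four-membered ring. What sits on the new double bond? The ethyl group stands on C9, and C8 bears one hydrogen and O4.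

By reaction energy is meant the difference between the separate, relaxed molecules of the two sides; only the level of the energy changes: the geometries are those of B3LYP-D3(BJ)/def2-SVP; the energies are electronic, in the gas phase. The reaction energy of this step is -34.6 kcal/mol at B3LYP-D3(BJ)/def2-SVP, -27.6 kcal/mol at B3LYP-D3(BJ)/def2-TZVP; the shift is +7.0 kcal/mol. Over 174 counted steps of this class, the median shift is +7.1 kcal/mol, with eight of ten between +6.6 kcal/mol and +7.9 kcal/mol; among those counted, this step lies inside that span. For a further step of this class, add 7.1 kcal/mol to the value at B3LYP-D3(BJ)/def2-SVP, and the result estimates its reaction energy at B3LYP-D3(BJ)/def2-TZVP, with a margin of 0.8 kcal/mol, as far as that span reaches from the median; the margin tells how well the one level can stand in for the other in this class, not how accurate either is. Worked on this step, -34.6 kcal/mol plus 7.1 kcal/mol makes -27.5 kcal/mol, where B3LYP-D3(BJ)/def2-TZVP gives -27.6 kcal/mol, 0.1 kcal/mol away, inside the margin.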